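Which bonds have to be made and broken in `C[C@@:6]12[C@H]([N+](=O)[O-])[C@@H](C(F)(F)F)[C@@H:9]([CH:2]=[N:7]1)[N:3]=[N:4]2>>C[C:6]1=[N:7][CH:2]=[CH:9][C@H](C(F)(F)F)[C@H]1[N+](=O)[O-].[N:3]#[N:4]`? C6-N4 breaks and N3-C9 breaks. And what is made? You will find no pair of atoms joined on the right that stands unjoined on the left, so the rest of the work is done on bonds that already exist. C6-N7 rises to a double bond, C9-C2 rises to a double bond, N4-N3 rises to a triple bond, and C2-N7 drops to a single bond.

Now read the reactant, `C[C@@:6]12[N:7]=[CH:2][C@@H:9]([N:3]=[N:4]1)[C@H](C(F)(F)F)[C@H]2[N+](=O)[O-]`, as a bridged ring system. C6 and C9 are the two bridgehead atoms, and three bridges run between them. One bridge is N7 and C2, joined by a double bond. Another is N4 and N3, also joined by a double bond. The third is a pair of saturated carbons: the one on C6 carries the nitro group, and the one on C9 carries the trifluoromethyl group. C6 also bears the methyl group, and C9 and C2 each bear one hydrogen.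

What leaves? N3 and N4 give up their only links to the carbon frame, so they depart as `N#N`. What remains? Take that bridge away and you have one six-membered ring, `C[C:6]1=[N:7][CH:2]=[CH:9][C@H](C(F)(F)F)[C@H]1[N+](=O)[O-]`, built from C6, N7, C2, C9 and the two saturated carbons. Trace it round: C6 has a double bond to N7, N7 a single bond to C2, and C2 a double bond to C9. The carbons with the nitro and trifluoromethyl groups keep all their bonds.

Does the bookkeeping close? Three units of bond order are lost, two with the bonds that break and one in the carbon-nitrogen double bond of the bridge, and three are gained on the other three bonds.

How high is the pass for all of this?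

Energies are electronic, at B3LYP-D3(BJ)/def2-SVP; the barrier is counted from the minimum at the reactant end of the path; each number in a solvent rests on single points at the gas-phase geometries and is set against the gas phase; 0.5 kcal/mol or less counts as about the same. The calculation gives this step a barrier of 6.0 kcal/mol in the gas phase. For acetonitrile, the conductor-like model raises the barrier by 1.8 kcal/mol; SMD raises it by 2.2 kcal/mol. For toluene, the conductor-like model raises the barrier by 1.0 kcal/mol; SMD raises it by 0.9 kcal/mol. Acetonitrile leaves the barrier 0.8 kcal/mol above where toluene leaves it, both in the conductor-like model. The charges are IAO charges. The labelled atoms are the bridgehead carbons C6 and C9, N7 and C2 of one bridge, and N3 and N4 of another; at them C6-N4 and N3-C9 break, C6-N7 and C9-C2 rise to a double bond, N4-N3 rises to a triple bond, and C2-N7 drops to a single bond. At the transition state the labelled atoms bear about as much charge, signs aside, as at the reactant end of the path. Take 100 steps computed alike whose labelled atoms bear about as much charge, signs aside, at the transition state: acetonitrile in the conductor-like model lowers the barrier in 48 of them, leaves it about the same in 35 and raises it in 17; this step is among the 17 with the higher barrier; in SMD acetonitrile raises this step's barrier.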